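I start with what is drawn: `CC(C)[C:8]#[N+:5][O-:1].C[C:4]#[CH:3]>>CC(C)[c:8]1[n:5][o:1][cH:3][c:4]1C`. C8 carries the isopropyl group and is bonded to N5. N5 is bonded to O1. On the other partner, C4 carries the methyl group and C3 carries a hydrogen.

The step drawn here, read from left to right, is a 1,3-dipolar cycloaddition of a nitrile oxide to an alkyne.

Two bonds form: C8-C4 and O1-C3. That closes a ring of five atoms: O1, N5, C8, C4 and C3. In the product, the isopropyl group and the methyl group stand on neighbouring ring atoms. I note that and move on.

What should the climb cost? The forecaster reasoned that this placement of the two alkyl groups would raise the barrier. It reasoned that the barrier should sit at the upper end of the range it assumed.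

And what should the step release? The forecaster reasoned that two pi bonds would give way to two sigma bonds in the new ring. It expected a strongly negative reaction energy. It also expected a small penalty from the neighbouring alkyl groups.

Now I need numbers, and I fix first what they mean. The level is ωB97M-V/def2-TZVP//B3LYP-D3(BJ)/def2-SVP in the gas phase, the energies are given in electronic energy and a barrier is counted from the separated molecules, unless something else is named.

The calculation gives a barrier of 17.1 kcal/mol at ωB97M-V/def2-TZVP//B3LYP-D3(BJ)/def2-SVP in the gas phase, in electronic energy, above the separated molecules. The blind forecast of 13.0 kcal/mol for the barrier in electronic energy above the separated molecules at ωB97M-V/def2-TZVP//B3LYP-D3(BJ)/def2-SVP in the gas phase lies 4.1 kcal/mol under the calculated value.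

I commit to that as my reference for the step. Next I keep the geometries and change the method. On the geometries optimised at B3LYP-D3(BJ)/def2-SVP, the saddle point's and those of the minima on both sides, the barrier in electronic energy above the separated molecules in the gas phase comes to 12.7 kcal/mol at B3LYP-D3(BJ)/def2-SVP, 18.4 kcal/mol at M06-2X/6-311+G(d,p), 16.4 kcal/mol at ωB97X-D/def2-SVP, 18.9 kcal/mol at ωB97X-D/def2-TZVP and 17.1 kcal/mol at ωB97M-V/def2-TZVP.

I take the shifts one at a time. With B3LYP-D3(BJ)/def2-SVP as the reference, ωB97X-D/def2-SVP//B3LYP-D3(BJ)/def2-SVP gives a barrier, counted from the separated molecules, that is 3.7 kcal/mol higher, in electronic energy in the gas phase. On to the next one. With B3LYP-D3(BJ)/def2-SVP as the reference, M06-2X/6-311+G(d,p)//B3LYP-D3(BJ)/def2-SVP gives a barrier, counted from the separated molecules, that is 5.7 kcal/mol higher, in electronic energy in the gas phase. One shift remains. With B3LYP-D3(BJ)/def2-SVP as the reference, ωB97X-D/def2-TZVP//B3LYP-D3(BJ)/def2-SVP gives a barrier, counted from the separated molecules, that is 6.2 kcal/mol higher, in electronic energy in the gas phase.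

Last among the barrier questions comes the surrounding medium. I begin with the polar solvent. The barrier, counted from the separated molecules, rises by 1.9 kcal/mol on the way from the gas phase into a conductor-like polarizable continuum model of acetonitrile, at B3LYP-D3(BJ)/def2-SVP, in electronic energy. Its second model is next. The barrier, counted from the separated molecules, rises by 1.9 kcal/mol on the way from the gas phase into the SMD (solvation model based on density) continuum model of acetonitrile, at B3LYP-D3(BJ)/def2-SVP, in electronic energy.

Now I turn to the other solvent. The barrier, counted from the separated molecules, rises by 1.1 kcal/mol on the way from the gas phase into a conductor-like polarizable continuum model of toluene, at B3LYP-D3(BJ)/def2-SVP, in electronic energy. Again a second model follows. The barrier, counted from the separated molecules, rises by 1.8 kcal/mol on the way from the gas phase into the SMD (solvation model based on density) continuum model of toluene, at B3LYP-D3(BJ)/def2-SVP, in electronic energy.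

That settles the climb, and I go on to where the step leads, the ring itself.

The step has a reaction energy of -77.2 kcal/mol at ωB97M-V/def2-TZVP//B3LYP-D3(BJ)/def2-SVP in the gas phase, in electronic energy, between the minima at the two ends of the path. The path shows a reaction energy of -73.5 kcal/mol at B3LYP-D3(BJ)/def2-SVP in the gas phase, in electronic energy, between the minima at the two ends of the path. The step also has a reaction energy of -81.2 kcal/mol at ωB97M-V/def2-TZVP//B3LYP-D3(BJ)/def2-SVP in the gas phase, in electronic energy, between the separate, relaxed molecules of the two sides. The blind forecast of -63.0 kcal/mol for the reaction energy in electronic energy between the separate, relaxed molecules of the two sides at ωB97M-V/def2-TZVP//B3LYP-D3(BJ)/def2-SVP in the gas phase lies 18.2 kcal/mol over the calculated value.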